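What can be read off the drawing before any number is asked for? The reactant `C[CH2:7]OC(N)(N)[CH:8]=[O:2]` is a chain. C7 is the methylene carbon of an ethoxy group: it carries a methyl group, the hydrogen H7 and the ether oxygen. That oxygen is bonded to a carbon bearing two amino groups, and this carbon in turn holds the aldehyde carbon C8 with its oxygen O2. In the product `C[CH:7]1OC(N)(N)[CH:8]1[OH:2]` the chain has become a ring of four atoms with a hydroxyl group on C8. With labels the step is `C[CH2:7]OC(N)(N)[CH:8]=[O:2]>>C[CH:7]1OC(N)(N)[CH:8]1[OH:2]`. C7-C8 forms, O2-H7 forms, C7-H7 breaks, and C8-O2 drops to a single bond. The reacting atoms C7, H7, O2 and C8 themselves make a ring of four atoms at the saddle point.

What would one expect from this alone? The forecaster reasoned that H7 would leave C7 as a proton toward O2. It reasoned that this transfer should unlock C7 for closing onto C8, so O2-H7 was expected to change before C7-C8. The forecaster pictured a path in two stages, hydrogen transfer and then ring closure. The forecaster thought that a hydrogen shift through four centres should be costly, and that the small ring of the product should add to the cost. The forecaster judged that the transition state would be late, with the hydrogen expected to be mostly across.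

A sceptic needs conventions before numbers. For the energies, unless something else is named, an energy here is an electronic energy at B3LYP-D3(BJ)/def2-SVP in the gas phase, and a barrier is counted from the minimum at the reactant end of the path. For the bonds, bond orders are Wiberg bond orders in the IAO basis.

Where do the four atoms stand near the start of the stretch, and what has been paid there? In the calculation, 8% into the stretch of the path in which the bonds change, the electronic energy at B3LYP-D3(BJ)/def2-SVP in the gas phase stands at 31.6 kcal/mol above the minimum at the reactant end of the path; C7-C8 is 2.21 Å long (bond order 0.05), O2-H7 is 1.90 Å long (0.00), C7-H7 is 1.07 Å long (0.82).

The next thing to know is where the summit lies. Along the computed path, the transition state comes at 67% of the stretch of the path in which the bonds change. On that location, the blind forecast that the transition state would be late does not hold: judged by how far the bond changes have come, the transition state is central.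

What does the hydrogen look like just beyond the summit, and what of the carbon-carbon contact? There, 75% into the stretch of the path in which the bonds change, the electronic energy at B3LYP-D3(BJ)/def2-SVP in the gas phase stands at 78.2 kcal/mol above the minimum at the reactant end of the path; C7-C8 is 1.88 Å long (bond order 0.63), O2-H7 is 1.21 Å long (0.43), C7-H7 is 1.62 Å long (0.11).

Do the bonds change in separate episodes? The blind forecast that the path would run in two stages does not hold: along the path the bonds change in one stage. As to which of the two new bonds moves ahead of the other, the forecast that O2-H7 would change before C7-C8 along the path has the numbers leaning against it: they put C7-C8 ahead, though not by enough on every measure for a firm call. The markers available for them are these: C7-C8 reaches half of its change at 67% of the stretch of the path in which the bonds change, and O2-H7 reaches half of its change at 75% of that stretch.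

How high is the summit itself? The path tops out with an 82.5 kcal/mol barrier in electronic energy above the minimum at the reactant end of the path at B3LYP-D3(BJ)/def2-SVP in the gas phase. Does a second functional on the same geometry tell of another height? It yields an 81.7 kcal/mol barrier in electronic energy above the minimum at the reactant end of the path at ωB97M-V/def2-TZVP//B3LYP-D3(BJ)/def2-SVP in the gas phase. Regarding the height, the blind forecast of 58.0 kcal/mol for the barrier in electronic energy above the minimum at the reactant end of the path at B3LYP-D3(BJ)/def2-SVP in the gas phase lies 24.5 kcal/mol under the calculated value.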